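Straight off the drawing of `CC[C:6](C)=[N+:5]=[N-:3].Cl[C:7]#[CH:2]>>CC[C@@:6]1(C)[N:5]=[N:3][C:7](Cl)=[CH:2]1`: an ethyl and a methyl group sit on C6, the carbon end of the diazo unit, and its remaining bonds go to N5 as a double bond. N5 comes next along the chain and carries the formal plus charge, then the terminal N3, which carries the formal minus charge and bears no substituent. On the other partner, C7 carries chlorine and C2 carries a single hydrogen, with a triple bond between these two carbons.

The step drawn here, read from left to right, is a 1,3-dipolar cycloaddition of a diazo compound to an alkyne.

Note to self on the atom count: the diazo partner brings three reacting atoms, C6, N5 and N3, and the alkyne brings two, C7 and C2. At the saddle point these reacting atoms form a ring of five. Two bonds form, both between the partners. C6-C2 joins the carbon bearing ethyl and methyl to the carbon bearing hydrogen. N3-C7 joins the unsubstituted nitrogen end to the carbon bearing chlorine. C6-N5 drops to a single bond. C2-C7 drops from a triple to a double bond. N5-N3 is drawn as a double bond on both sides of the arrow.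

What is new in the product is a five-membered ring with no formal charges. C6 is now a saturated ring carbon holding ethyl, methyl, N5 and C2, a stereocentre as drawn, while chlorine stays on C7 and hydrogen on C2.

Gas phase, electronic energies, barriers from the separated molecules; the geometries come from B3LYP-D3(BJ)/def2-SVP. -6.7 kcal/mol: by so much this step's barrier moves from B3LYP/def2-SVP, 15.0 kcal/mol, to B3LYP-D3(BJ)/def2-SVP, 8.3 kcal/mol. That move has a median of -7.9 kcal/mol in its class (226 steps computed alike) and runs from -9.7 kcal/mol to -6.2 kcal/mol in eight of ten: this step lies inside that span. The barrier at B3LYP/def2-SVP with the class's median added came within 1.8 kcal/mol of the barrier at B3LYP-D3(BJ)/def2-SVP in eight of ten or more of these steps: allow for as much on a next step of the class. Held against this step: the sum, 7.1 kcal/mol, lies 1.2 kcal/mol from the barrier at B3LYP-D3(BJ)/def2-SVP, 8.3 kcal/mol: inside the allowance.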